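`[CH2:1]=[NH+:5][CH2-:4].c1ccc(C[C:2]#[CH:3])nc1`

Take the ring of five atoms in which the bonds change, C1, N5, C4, C2 and C3, and read them off the reaction as drawn: `[CH2:1]=[NH+:5][CH2-:4].c1ccc(C[C:2]#[CH:3])nc1>>c1ccc(C[C:2]2=[CH:3][CH2:1][NH:5][CH2:4]2)nc1`. On the left, N5 carries the positive charge and C4 the negative one, while C1 is double-bonded to N5. In the other molecule, C3 bears a hydrogen and C2 bears the methylene link to the pyridine ring. What has to happen? C1-C3 forms and C4-C2 forms, so two bonds form and a new ring closes. C1-N5 drops to a single bond, and C3-C2 ends as the double bond of that ring. The formal charges are gone on the right.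

The step drawn here, read from left to right, is a 1,3-dipolar cycloaddition of an azomethine ylide to an alkyne.

So how high is the barrier? And once you have a value, what happens to it when you pick another zero or another kind of energy? Keep those two questions in mind, because one saddle point carries several correct numbers.

First, a convention: read every energy as electronic energy at ωB97M-V/def2-TZVP on geometries from B3LYP-D3(BJ)/def2-SVP in the gas phase unless the sentence names something else, and every barrier as measured from the separated molecules. Start with the bare value, and you have a 1.6 kcal/mol barrier above the separated molecules, in electronic energy at ωB97M-V/def2-TZVP//B3LYP-D3(BJ)/def2-SVP in the gas phase. Now put the zero at the encounter of the two molecules, and the same saddle point carries a 4.6 kcal/mol barrier above the complex of the two partners, in electronic energy at ωB97M-V/def2-TZVP//B3LYP-D3(BJ)/def2-SVP in the gas phase.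

Now up the ladder, one rung at a time. What does the zero-point term do? The calculation places the saddle point at a 3.1 kcal/mol barrier above the separated molecules, in electronic energy with zero-point energy at ωB97M-V/def2-TZVP//B3LYP-D3(BJ)/def2-SVP in the gas phase. The next rung brings a 2.5 kcal/mol barrier above the separated molecules, in enthalpy at ωB97M-V/def2-TZVP//B3LYP-D3(BJ)/def2-SVP in the gas phase. And the rung after that? Here you meet a 14.3 kcal/mol barrier above the separated molecules, in free energy (harmonic, 1 atm) at ωB97M-V/def2-TZVP//B3LYP-D3(BJ)/def2-SVP in the gas phase. Give the low modes their own treatment, and the value becomes a 15.1 kcal/mol barrier above the separated molecules, in free energy (low modes after Grimme, 1 atm) at ωB97M-V/def2-TZVP//B3LYP-D3(BJ)/def2-SVP in the gas phase.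

One choice remains. What is a standard state? For a free energy of dissolved molecules, it is the fixed concentration to which every species is referred. Apply that to the harmonic treatment and you get a 12.4 kcal/mol barrier above the separated molecules, in free energy (harmonic, 1 M) at ωB97M-V/def2-TZVP//B3LYP-D3(BJ)/def2-SVP in the gas phase. Apply it to the low-mode treatment and you get a 13.2 kcal/mol barrier above the separated molecules, in free energy (low modes after Grimme, 1 M) at ωB97M-V/def2-TZVP//B3LYP-D3(BJ)/def2-SVP in the gas phase.

Where does the step lead?

The path ends with a reaction energy of -83.8 kcal/mol between the minima at the two ends of the path, in electronic energy at ωB97M-V/def2-TZVP//B3LYP-D3(BJ)/def2-SVP in the gas phase.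

A second value stands at a reaction energy of -78.8 kcal/mol between the minima at the two ends of the path, in electronic energy at B3LYP-D3(BJ)/def2-SVP in the gas phase.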